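`[N-:2]=[N+:6]=[O:3].CS(=O)(=O)[C:4](C)=[CH2:5]`

Two bonds have to be made here, O3-C5 and N2-C4, and the drawing shows no bond that breaks: `[N-:2]=[N+:6]=[O:3].CS(=O)(=O)[C:4](C)=[CH2:5]>>CS(=O)(=O)[C@:4]1(C)[N:2]=[N:6][O:3][CH2:5]1`. The step drawn here, read from left to right, is a 1,3-dipolar cycloaddition of nitrous oxide to an alkene.

Read the two molecules as drawn. In `[N-:2]=[N+:6]=[O:3]` the chain runs N2, N6, O3, with the negative charge drawn on the terminal N2 and the positive charge on the central N6. In `[CH2:5]=[C:4](C)S(C)(=O)=O` the double bond joins C4 and C5. C5 is a methylene end with two hydrogens, and C4 carries no hydrogen: it holds a methyl group and the methylsulfonyl group. O3 ends up bonded to C5, and N2 ends up bonded to C4. C5-C4 drops to a single bond, and O3-N6 drops to a single bond.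

The product `C[C@:4]1(S(C)(=O)=O)[CH2:5][O:3][N:6]=[N:2]1` is a five-membered ring of two carbons, two nitrogens and one oxygen. Three of the ring atoms, N2, N6 and O3, come from nitrous oxide, and two, C4 and C5, come from the alkene. Inside the ring, N2 is bonded to C4 and to N6, N6 to O3, O3 to C5, and C5 to C4. The sulfur and its two oxygens stand outside the ring, attached at C4.

What a chemist wants from the calculation is the height of the climb and the place of the transition state on the way. Throughout, the level is B3LYP-D3(BJ)/def2-SVP in the gas phase, the energies are given in electronic energy and a barrier is counted from the complex of the two partners, unless something else is named. By bond order is meant the Wiberg bond order in the IAO basis.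

The bonds to watch along the path are O3-C5 and N2-C4. Once 4% of the stretch of the path in which the bonds change lies behind, the electronic energy at B3LYP-D3(BJ)/def2-SVP in the gas phase has come to 16.8 kcal/mol above the complex of the two partners; O3-C5 measures 2.41 Å (bond order 0.06), N2-C4 measures 2.47 Å (0.06).

How high is the top of the climb? The calculation arrives at a barrier that comes to 29.0 kcal/mol above the complex of the two partners, in electronic energy at B3LYP-D3(BJ)/def2-SVP in the gas phase. Beside it stands a barrier that comes to 32.9 kcal/mol above the complex of the two partners, in electronic energy at ωB97M-V/def2-TZVP//B3LYP-D3(BJ)/def2-SVP in the gas phase.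

Where on the way does that top lie? The transition state is reached at 46% of the stretch of the path in which the bonds change.

How far have the two forming bonds come there, taken as a pair? The two forming bonds have made 40% of their change in bond order at the transition state, on average: by that measure (under 40% early, over 60% late) it is central; where it lies on the way, in per cent of the stretch, is another measure. The path has a single stage.

Now the other side of the top, with O3-C5 and N2-C4 again. Once 98% of the stretch of the path in which the bonds change lies behind, the electronic energy at B3LYP-D3(BJ)/def2-SVP in the gas phase has come to 1.8 kcal/mol above the complex of the two partners; O3-C5 measures 1.52 Å (bond order 0.87), N2-C4 measures 1.57 Å (0.92). From the point at 98% of that stretch the energy has 4.4 kcal/mol yet to fall to the minimum at the product end of the path. The whole step comes out with a reaction energy of -2.6 kcal/mol between the minima at the two ends of the path, in electronic energy at B3LYP-D3(BJ)/def2-SVP in the gas phase.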